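Which bonds have to be made and broken, atom by labelled atom, in `C/[N:4]=[C:9](\C)[O:1][C:2](=O)c1ccc(C#N)cc1>>C[N:4]([C:9](C)=[O:1])[C:2](=O)c1ccc(C#N)cc1`?

The step drawn here, read from left to right, is a Mumm rearrangement.

N4-C2 forms and O1-C2 breaks. One bond of each kind is drawn, and C2 is the atom they share. Reactant and product are isomers: no atom enters or leaves, and neither structure carries a formal charge.

How are the reacting atoms joined at the start? They make an open chain, N4, C9, O1, C2. N4 carries a methyl group and is doubly bonded to C9. C9 carries a second methyl group and is singly bonded to O1, and O1 is singly bonded to C2.

What sits at C2? It carries a carbonyl oxygen, drawn with a double bond on both sides of the reaction, and a benzene ring. In that six-membered ring, a cyano group stands para to the ring carbon bonded to C2. The ring and the cyano group are drawn alike on both sides.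

What happens between N4, C9 and O1? C9-O1 rises to a double bond, and C9-N4 drops to a single bond. C9 stays bonded to N4, to O1 and to its methyl group throughout.

What is new in the product? It is an imide. N4 now bears C2 as its new partner, beside C9 and its methyl group, and has single bonds to all three. O1 is now a carbonyl oxygen on C9 and has no bond to C2.

The geometries come from B3LYP-D3(BJ)/def2-SVP; the barriers, electronic energies in the gas phase, count from the reactant at its lowest located minimum.

The barrier of this step: 21.6 kcal/mol at B3LYP/def2-SVP; 20.5 kcal/mol at B3LYP-D3(BJ)/def2-SVP; the move, -1.1 kcal/mol.

In its class, 110 steps computed alike, the same change comes to -1.0 kcal/mol in the median and to between -2.0 kcal/mol and +0.3 kcal/mol in eight of ten: this step lies inside that span.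

The barrier at B3LYP/def2-SVP with the class's median added came within 1.3 kcal/mol of the barrier at B3LYP-D3(BJ)/def2-SVP in eight of ten or more of these steps: allow for as much on a next step of the class.

This step's own sum, 20.6 kcal/mol, misses its barrier at B3LYP-D3(BJ)/def2-SVP by 0.1 kcal/mol: within the allowance; without the median added the miss is 1.1 kcal/mol; this step is itself among the 110 steps counted.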